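Read off the structures, `[BH3-:7][NH+:8](CCC)CCC` has two propyl groups on N8, and `[BH3-:7][NH+:8](CC(=O)OC)CC(=O)OC` has two (methoxycarbonyl)methyl groups on the same atom. Each nitrogen also carries H8 and the boron B7, and the boron carries H7. The partner in both reactions is formaldehyde, `C=O`. For the propyl member the step is drawn as `CCC[NH+:8](CCC)[BH3-:7].[CH2:5]=[O:4]>>CCC[N:8](CCC)[BH2:7].[CH3:5][OH:4]`, and the other member differs only in the groups on N8. Two bonds form, H8-O4 and H7-C5, and two break, H8-N8 and B7-H7. The varied groups stand directly on N8, an atom that loses H8, and next to B7, an atom that loses H7. In the (methoxycarbonyl)methyl groups a methylene carbon stands between N8 and the ester group.

From these structures the forecaster reasoned that the ester groups would draw electron density away from N8. That should make H8 more acidic and ease the proton transfer. Weaker donation from N8 should also leave the hydrogens on B7 less hydridic, and alkyl groups should do the opposite. The forecaster judged the hydride transfer to be the more demanding part of the event. It expected hydridicity at boron to matter more than acidity at nitrogen. The forecaster expected the propyl member to have the lower barrier, and it judged the gap from the one carbon that separates each ester group from N8.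

Unless something else is named, an energy here is an electronic energy at ωB97M-V/def2-TZVP on geometries from B3LYP-D3(BJ)/def2-SVP in the gas phase, and a barrier is counted from the separated molecules. As to the order of the two members, the blind forecast that the propyl member would have the lower barrier holds: the barrier in electronic energy above the separated molecules at ωB97M-V/def2-TZVP//B3LYP-D3(BJ)/def2-SVP in the gas phase for the (methoxycarbonyl)methyl member, 6.0 kcal/mol, is higher than that for the propyl member, 4.4 kcal/mol. The blind forecast of 2.0 kcal/mol for the gap by which the propyl member would lie below the other, both barriers taken in electronic energy above the separated molecules at ωB97M-V/def2-TZVP//B3LYP-D3(BJ)/def2-SVP in the gas phase, came out 0.4 kcal/mol too large, which counts as a hit. Stated member against member, the barrier in electronic energy above the separated molecules at ωB97M-V/def2-TZVP//B3LYP-D3(BJ)/def2-SVP in the gas phase of the propyl member lies 1.6 kcal/mol below that of the (methoxycarbonyl)methyl member.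

The transition states come next, bond by bond. The bond orders are of Wiberg's kind, in the IAO basis, at B3LYP-D3(BJ)/def2-SVP. The varied groups stand on N8, and the question opens there, with H8-N8 and its partner H8-O4. The two members are about the same in the mean share of their change in bond order that the four forming and breaking bonds have made, the share of its change in bond order that H8-O4 has made, the share of its change in bond order that H8-N8 has made and the synchronicity, all at the transition state. Within each member the two bonds of H8 compare directly: at the transition state of the propyl member, H8-O4 and H8-N8 are about equally far along, and H8-O4 and H8-N8 are about equally far along at the transition state of the (methoxycarbonyl)methyl member.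

B7 is bonded to N8, and B7-H7 breaks in this step. Across the pair, the share of its change in bond order that B7-H7 has made at the transition state of the propyl member, 52%, is larger than that at the transition state of the (methoxycarbonyl)methyl member, 46%. The atom that receives H7 is C5, and for that bond the share of its change in bond order that H7-C5 has made at the transition state of the (methoxycarbonyl)methyl member, 43%, is smaller than that at the transition state of the propyl member, 51%. For the two bonds of H7 within one transition state, at the transition state of the propyl member, B7-H7 and H7-C5 are about equally far along, and B7-H7 and H7-C5 are about equally far along at the transition state of the (methoxycarbonyl)methyl member. The bonds of H7 can then be set beside the bonds of H8. In the propyl member, B7-H7 is further along than H8-O4 at the transition state of the propyl member, and at the transition state of the propyl member, H7-C5 is further along than H8-O4. In the (methoxycarbonyl)methyl member, at the transition state of the (methoxycarbonyl)methyl member, B7-H7 is further along than H8-O4, and H7-C5 is further along than H8-O4 at the transition state of the (methoxycarbonyl)methyl member.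

The step ends in `BN(CCC)CCC` and `CO` on the propyl side, and in `BN(CC(=O)OC)CC(=O)OC` and the same alcohol on the other. For the energy between the two sides, the reaction energy in electronic energy between the separate, relaxed molecules of the two sides at ωB97M-V/def2-TZVP//B3LYP-D3(BJ)/def2-SVP in the gas phase for the (methoxycarbonyl)methyl member, -25.5 kcal/mol, and that for the propyl member, -24.8 kcal/mol, are about the same. The two barriers can also be read with the method of the geometries, where the barrier in electronic energy above the separated molecules at B3LYP-D3(BJ)/def2-SVP in the gas phase for the (methoxycarbonyl)methyl member, -1.1 kcal/mol, is higher than that for the propyl member, -3.7 kcal/mol.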